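Which bonds change in the step `C[C:11]1=[CH:7][CH2:6][CH:8]=[C:4](Br)[CH2:3]1>>C[c:11]1[cH:7][cH:6][cH:8][c:4](Br)[cH:3]1.[H][H]`, and what is its barrier? H6-H3 has to form, while H6-C6 and C3-H3 have to break. The step drawn here, read from left to right, is a loss of dihydrogen from a cyclohexa-1,4-diene to an arene. The reactant is a six-membered carbon ring in which C7-C11 and C4-C8 are drawn double. C6 and C3 are its two methylene carbons, linked through C7 and C11 on one side and through C8 and C4 on the other. C6 carries H6 and one further hydrogen, and C3 carries H3 and one further hydrogen. C11 bears a methyl group and C4 a bromine atom, and C3 stands between these two carbons. The products are dihydrogen and an arene with a new benzene ring, in which C6 and C3 each bear one hydrogen. On geometries from B3LYP-D3(BJ)/def2-SVP throughout: electronic energies in the gas phase, with barriers from the reactant at its lowest located minimum. From B3LYP/def2-SVP to B3LYP-D3(BJ)/def2-SVP this step's barrier goes from 51.1 kcal/mol to 48.9 kcal/mol: by -2.2 kcal/mol. Computed alike, 117 steps of its class show a median move of -2.3 kcal/mol; eight of ten of those steps lie between -2.4 kcal/mol and -1.9 kcal/mol: this step lies inside that span. On a next step computed alike the B3LYP/def2-SVP barrier and the class's median together estimate the barrier that B3LYP-D3(BJ)/def2-SVP would give, allowance 0.4 kcal/mol: in the class itself that held for eight of ten or more of the steps. If nothing is added, this step's barrier at B3LYP/def2-SVP is 2.2 kcal/mol off the one at B3LYP-D3(BJ)/def2-SVP; the sum comes to 48.8 kcal/mol with the median, 0.1 kcal/mol away: within the allowance. This step is itself among the 117 steps counted.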